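Notes for later, one ring opening. Groups first, in `CO[C@@H:7]1[CH:4]=[CH:8][CH2:5][S:1]1(=O)=O>>CO/[CH:7]=[CH:4]\[CH:8]=[CH2:5].O=[S:1]=O`: S1 carries two oxo oxygens and sits in the ring between C7 and C5. C7 is the substituted neighbour: it bears a methoxy group and one hydrogen, and it is a stereocentre as drawn. C5 is a plain methylene with two hydrogens. So the two carbons on S1 are different, one with an oxygen attached and one without. Beside them stand C4 and C8, each with one hydrogen, joined by the ring's double bond: C4 is bonded to C7, and C8 is bonded to C5. Counting round gives S1, C7, C4, C8, C5, a five-membered ring.

Now the product side. The right of the arrow has two species: an open chain of four carbons with the methoxy group still on C7, and S1 with its two oxygens as sulfur dioxide. So S1 has to come off both of its carbons: C7-S1 breaks and C5-S1 breaks, in the same step. Nothing new is joined: no bond forms between atoms that were apart in the ring. The carbons keep their sequence along the chain, C7, C4, C8, C5. What changes along that chain is the pattern of double bonds. C7-C4 rises to a double bond, C8-C5 rises to a double bond, and C4-C8 drops to a single bond. No hydrogen changes place: C7, C4 and C8 hold one each, and C5 ends up as a methylene end. C7 is a stereocentre no longer: it is drawn as a doubly bonded carbon. The diene is drawn with the methoxy oxygen and C8 on the same side of C7-C4.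

No structure was relaxed in a solvent: each number there rests on single points at the gas-phase geometries and is set against the gas phase; energies are electronic, at B3LYP-D3(BJ)/def2-SVP, the barrier counted from the minimum at the reactant end of the path; 0.5 kcal/mol or less counts as about the same. For this ring opening the calculation gives a barrier of 14.2 kcal/mol in the gas phase. Acetonitrile lowers the barrier by 0.1 kcal/mol in the conductor-like model and lowers it by 0.1 kcal/mol in SMD: both count as about the same as in the gas phase. Toluene raises the barrier by 0.1 kcal/mol in the conductor-like model and leaves it unchanged to the tenth of a kcal/mol in SMD: both count as about the same as in the gas phase. Acetonitrile and toluene leave the barrier about where the other does, 0.2 kcal/mol apart, both in the conductor-like model. The charges are IAO charges. The labelled atoms are S1 and the four carbons bonded in sequence as drawn, C7, C4, C8 and C5: C7-S1 and C5-S1 break, C7-C4 and C8-C5 rise to double bonds, and C4-C8 drops to a single bond. At the transition state the labelled atoms bear 0.39 e less charge, signs aside, than at the reactant end of the path. In every 100 steps computed alike whose labelled atoms bear over 0.10 e less charge, signs aside, at the transition state, acetonitrile in the conductor-like model lowers the barrier in 31, raises it in 33 and leaves it about the same in 36: this step belongs to the 36 with about the same barrier; in SMD acetonitrile leaves this step's barrier about the same. This step's gas-phase barrier is better taken from ωB97M-V/def2-TZVP, which on the same geometries gives 28.2 kcal/mol.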